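In `C[C:5]#[N+:6][CH2-:3].CC[C:1]#[CH:9]>>CC[C:1]1=[CH:9][CH2:3][N:6]=[C:5]1C` two bonds have to form, C5-C1 and C3-C9, and none is drawn as breaking. C1-C9 and C5-N6 are drawn triple in the starting molecules and double in the product. The product carries a five-membered ring.

In that drawing an ethyl group stands on C1. The second reaction uses `O=[N+]([O-])c1ccc([C:1]#[CH:9])cc1`, with a 4-nitrophenyl group on that same atom, and the other molecule, `[CH2-][N+]#CC`, stays as it was. The change therefore sits directly on an atom that gains a bond. Does the swap touch the barrier, and by how much? Which of the two forming bonds answers at the transition state, and where does the step end?

How high is each barrier? Unless something else is named, barriers are counted from the separated molecules and given in electronic energy, in the gas phase, at ωB97M-V/def2-TZVP//B3LYP-D3(BJ)/def2-SVP. In the calculation, from the ethyl member to the 4-nitrophenyl member the barrier in electronic energy above the separated molecules at ωB97M-V/def2-TZVP//B3LYP-D3(BJ)/def2-SVP in the gas phase goes down by 3.6 kcal/mol, from 8.8 kcal/mol to 5.2 kcal/mol.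

What do the two transition states look like at the atom that carries the group? The bond to ask about is C5-C1, the one that ends on C1. C5-C1 at the transition state of the ethyl member, 2.45 Å, is shorter than that bond at the transition state of the 4-nitrophenyl member, 2.58 Å.

What happens at the other end of the triple bond, on C9? C3-C9 forms there, and the new ring closes. C3-C9 at the transition state of the 4-nitrophenyl member, 2.43 Å, is shorter than that bond at the transition state of the ethyl member, 2.50 Å.

How do the two bonds stand against each other inside each structure? C5-C1 at the transition state of the ethyl member, 2.45 Å, is shorter than C3-C9, 2.50 Å. C5-C1 at the transition state of the 4-nitrophenyl member, 2.58 Å, is longer than C3-C9, 2.43 Å.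

Lengths are one measure, bond orders another. The bond orders are of Wiberg's kind, in the IAO basis, at B3LYP-D3(BJ)/def2-SVP. How far has each forming bond come? At the transition state of the ethyl member, C3-C9 and C5-C1 are about equally far along. Set against each other, the mean share of their change in bond order that the two forming bonds have made at the transition state of the ethyl member, 19%, and that at the transition state of the 4-nitrophenyl member, 17%, are about the same. How evenly do the two bonds change, and where on the path does the saddle point stand? The synchronicity at the transition state of the ethyl member, 0.96, is larger than that at the transition state of the 4-nitrophenyl member, 0.70, and the transition state is early in both members.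

Where does the step end? On the computed product side, the reaction energy in electronic energy between the separate, relaxed molecules of the two sides at ωB97M-V/def2-TZVP//B3LYP-D3(BJ)/def2-SVP in the gas phase for the ethyl member, -96.4 kcal/mol, and that for the 4-nitrophenyl member, -96.6 kcal/mol, are about the same.

And the C5-C1 distance at the transition state, does it go along with the barrier in this pair?

In this pair the lower barrier in electronic energy above the separated molecules at ωB97M-V/def2-TZVP//B3LYP-D3(BJ)/def2-SVP in the gas phase goes with the longer C5-C1 distance at the transition state.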